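The path begins at the reactant end, before any bond has started to change. One molecule stands there, a six-membered ring of one sulfur, one oxygen and four carbons. The whole step as drawn is `O=[S@:2]1[CH2:6][CH:8]=[CH:1][C@H:3](c2ccccc2Cl)[O:7]1>>O=[S:2]=[O:7].Clc1ccccc1/[CH:3]=[CH:1]\[CH:8]=[CH2:6]`.

As drawn, from left to right, this step is a retro-hetero-Diels-Alder loss of sulfur dioxide from a sultine to a diene.

How is the ring put together? Starting at sulfur, S2 is bonded to the methylene carbon C6, C6 to C8, C8 by a double bond to C1, C1 to C3, C3 to O7, and O7 back to S2. Besides its two ring neighbours, S2 bears a doubly bonded oxygen outside the ring. S2 is a stereocentre as drawn, and so is C3.

What do the reacting atoms carry? C3 bears one hydrogen and an ortho-chlorophenyl group, with the chlorine on the aryl carbon next to the point of attachment. This aryl group stands directly on a reacting carbon, and O7 is the other ring neighbour of that carbon. At the other end of the carbon chain, C6 bears two hydrogens and no other group. C8 and C1 carry one hydrogen each. The aryl group is the one substituent on the chain of four carbons.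

Which bonds break? Two do, and both are ring bonds: C6-S2 breaks and C3-O7 breaks. No pair of atoms that stood apart in the reactant ends up bonded.

What becomes of the sulfur end? S2 leaves with O7 and with the oxygen it already carried, as sulfur dioxide, `O=[S:2]=[O:7]`. O7-S2 rises to a double bond.

What becomes of the carbon chain? It remains as the open diene `[CH2:6]=[CH:8]/[CH:1]=[CH:3]\c1ccccc1Cl`, with the atoms in the order C3, C1, C8, C6. C6-C8 rises to a double bond. C1-C3 rises to a double bond as well. C8-C1 drops to a single bond. C6 is now a terminal methylene, and C3 keeps its aryl group. As drawn, the aryl group and the vinyl group stand cis across C1-C3.

What shape do the reacting atoms take between the two ends? At the saddle point they form a ring of six atoms, and the shape is endo.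

Energies are electronic, at B3LYP-D3(BJ)/def2-SVP in the gas phase, counted from the minimum at the reactant end of the path; how far a bond has come means the share made of its change in Wiberg bond order between the path's two ends. The step has a barrier of 24.6 kcal/mol and a reaction energy of +9.3 kcal/mol. The saddle point has C6-S2 at 2.18 Å (bond order 0.48) and C3-O7 at 1.99 Å (bond order 0.39).

On the mean the two breaking bonds have come 52% of their way at the saddle point; the 276 steps of its class computed alike show a median of 55%, eight of ten between 53% and 57%: this step lies at the lower edge of that span, within a point of its end. Up to a reaction energy of +7.3 kcal/mol, their median, these steps make up the less uphill half, with saddle points at a median of 54%; the other half at 56%: in this class the bonds have come less far at the saddle points of the less uphill steps; this step is of the more uphill half. Three classes, computed alike and ordered by their median reaction energies, each with that median and, behind it, the median of how far the bonds have come at its saddle points: a [2+2] cycloaddition of a ketene with an alkyne to a cyclobutenone, 54 steps: -40.7 kcal/mol, 36%; a hetero-Diels-Alder reaction of a diene with a heterodienophile, 617 steps: -15.4 kcal/mol, 43%; this step's class, 276 steps: +7.3 kcal/mol, 55%. A next step of this step's class has 2 points to allow for around the class's median: eight of ten or more of its steps keep within that; less far the less uphill that next step is.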